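I begin with what the forecaster had in hand: the structures, the bonds that change, the level and the medium. It had no number from the calculation. I read the drawing the same way. The reaction as drawn is `CC(=O)[N:2]=[C:8]=O.[H]/N=[CH:9]\N>>[H]/N=[C:9](\N)[C:8](=O)[NH:2]C(C)=O`. Partner A is `[H]/N=[CH:9]\N`, which bears H9 and C9, and partner B is `CC(=O)[N:2]=[C:8]=O`, which bears N2 and C8.

On partner A, C9 carries H9 and two nitrogens, one doubly bonded and one singly bonded. On partner B, N2 carries the acetyl group and a double bond to C8, and C8 also has a double bond to oxygen. In the product, C9 keeps both nitrogens and is joined to C8. The former H9 now stands on N2. I commit to the bookkeeping. C8-C9 forms. N2-H9 forms. C9-H9 breaks. N2-C8 drops to a single bond. The reacting atoms C9, H9, N2 and C8 make a ring of four atoms at the transition state.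

Now the forecaster's reasoning. The forecaster reasoned that the hydrogen would have to bridge two atoms at a bad angle. It reasoned that the carbon-hydrogen bond at C9 would not be acidic in the usual sense. It expected the acetyl group to lower the barrier a little. The barrier should still stay out of the range of easy thermal chemistry. The forecaster expected an exothermic step through a ring of four atoms, and it concluded that the transition state would be central. The new C8-C9 bond should still be long at that point. The C9-H9 bond should be stretched beyond its normal length, though it should not be broken yet.

Now the calculation, bond by bond. I start with the bond that breaks. The path opens with a C9-H9 distance of 1.10 Å at the reactant end of the path. The saddle point has a C9-H9 distance of 1.35 Å at the transition state. The forecast of 1.35 Å for C9-H9 came out exactly right, which counts as a hit.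

Next, the new carbon-carbon bond. The optimised saddle point holds a C8-C9 distance of 1.95 Å. The forecast of 2.05 Å for C8-C9 came out 0.10 Å too long, which counts as a hit. The path ends with a C8-C9 distance of 1.53 Å at the product end of the path.

Then the hydrogen's new partner. The computed saddle point has an N2-H9 distance of 1.39 Å at the transition state, and the path ends with an N2-H9 distance of 1.02 Å at the product end of the path.

Lengths are done. Now the bonding. Charges are IAO charges and bond orders are Wiberg bond orders in the IAO basis, at B3LYP-D3(BJ)/def2-SVP. The saddle point carries a C8-C9 bond order of 0.40 at the transition state, an N2-H9 bond order of 0.32 and a C9-H9 bond order of 0.39. The old double bond stands at an N2-C8 bond order of 1.44. I want each bond's progress next. C8-C9 has made 43% of its change in bond order, and N2-H9 has made 39% of its change in bond order. At the transition state, C8-C9 and N2-H9 are about equally far along. C9-H9 has made 58% of its change in bond order at the transition state. The three forming and breaking bonds have made 46% of their change in bond order on average, with a synchronicity of 0.88 at the transition state. Along the path the bonds change in one stage. The blind forecast that the transition state would be central holds: the transition state is central.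

Where does the charge go? The path opens with H9 with a charge of 0.13 e at the reactant end of the path, and the saddle point has H9 with a charge of 0.31 e at the transition state. For the nitrogen, the path opens with N2 with a charge of -0.31 e at the reactant end of the path, and the saddle point has N2 with a charge of -0.40 e at the transition state. Between the molecules, partner A has given up 0.18 e of charge at the transition state, and partner B has taken up 0.18 e of charge at the transition state.

Now the energy. What follows is electronic energy at ωB97M-V/def2-TZVP on geometries from B3LYP-D3(BJ)/def2-SVP in the gas phase wherever nothing else is named, with each barrier counted from the separated molecules. I split the climb into its parts. The 26.0 kcal/mol of electronic energy to distort partner A, the 31.0 kcal/mol of electronic energy to distort partner B and the electronic interaction energy of 7.7 kcal/mol between them add up to the barrier of 64.7 kcal/mol in electronic energy above the separated molecules at B3LYP-D3(BJ)/def2-SVP in the gas phase. Between the partners, the electronic distortion energy of partner A at B3LYP-D3(BJ)/def2-SVP in the gas phase, 26.0 kcal/mol, is smaller than that of partner B, 31.0 kcal/mol. One question remains: how high is the barrier? The barrier in electronic energy above the separated molecules in the gas phase, always with the saddle point and the minima on both sides as optimised at B3LYP-D3(BJ)/def2-SVP, comes to 64.7 kcal/mol at B3LYP-D3(BJ)/def2-SVP, 69.8 kcal/mol at M06-2X/def2-TZVP and 68.8 kcal/mol at ωB97M-V/def2-TZVP. The blind forecast of 38.0 kcal/mol for the barrier in electronic energy above the separated molecules at ωB97M-V/def2-TZVP//B3LYP-D3(BJ)/def2-SVP in the gas phase came out 30.8 kcal/mol too low.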